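Question: for the ring closure `C/[C:8](N)=[CH:5]\[CH:2]=[CH2:7]>>C[C@:8]1(N)[CH2:7][CH:2]=[CH:5]1`, how high is the barrier at each level of theory applied to it, and how much does the number move from one level to the next?

Answer. The bonds change within a ring of four reacting atoms at the saddle point: C8, C5, C2 and C7. In the open-chain reactant `C/[C:8](N)=[CH:5]\[CH:2]=[CH2:7]`, these four carbons form a chain. C8 carries the methyl group and the amino group and is doubly bonded to C5. C5 is singly bonded to C2, and C2 is doubly bonded to the terminal methylene carbon C7. The two ends of the chain, C8 and C7, are not bonded to each other.

In the product `C[C@:8]1(N)[CH2:7][CH:2]=[CH:5]1` they are. C8-C7 forms, and this is the only new bond of the step. C8-C5 drops to a single bond. C5-C2 rises to a double bond. C2-C7 drops to a single bond. The product is a cyclobutene in which C8 still carries both its methyl group and its amino group, now as a carbon with four single bonds, and C7 is a methylene member of the ring.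

The saddle point and the minima on both sides of it were optimised at B3LYP-D3(BJ)/def2-SVP. Every other level enters as a single-point energy on those structures. Two things are open. What does the climb from the open chain to the saddle point cost at the geometry's own level, and what do the other levels make of it? And what is the energy difference between the open chain and the closed ring at each of them?

A word on conventions comes before any energy: what follows is electronic energy at B3LYP-D3(BJ)/def2-SVP in the gas phase wherever nothing else is named, with each barrier counted from the minimum at the reactant end of the path.

Now the barriers. With the saddle point and the minima on both sides kept as optimised at B3LYP-D3(BJ)/def2-SVP, the barrier in electronic energy above the minimum at the reactant end of the path in the gas phase comes to 39.8 kcal/mol at B3LYP-D3(BJ)/def2-SVP, 40.5 kcal/mol at B3LYP/def2-SVP, 40.9 kcal/mol at M06-2X/def2-TZVP and 39.4 kcal/mol at ωB97M-V/def2-TZVP.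

The reaction energies are taken in the same order of levels. At the geometry's own level the closure comes with a 16.7 kcal/mol reaction energy in electronic energy between the minima at the two ends of the path at B3LYP-D3(BJ)/def2-SVP in the gas phase. Leaving out the dispersion term yields a 17.1 kcal/mol reaction energy in electronic energy between the minima at the two ends of the path at B3LYP/def2-SVP//B3LYP-D3(BJ)/def2-SVP in the gas phase. The next level gives a 13.6 kcal/mol reaction energy in electronic energy between the minima at the two ends of the path at M06-2X/def2-TZVP//B3LYP-D3(BJ)/def2-SVP in the gas phase. The remaining one returns an 11.5 kcal/mol reaction energy in electronic energy between the minima at the two ends of the path at ωB97M-V/def2-TZVP//B3LYP-D3(BJ)/def2-SVP in the gas phase.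

Then the shifts of the barrier against the geometry's own level. As for the dispersion term, at B3LYP-D3(BJ)/def2-SVP, in electronic energy, the D3(BJ) dispersion term moves the barrier, counted from the minimum at the reactant end of the path, by 0.7 kcal/mol, which counts as about the same. For the next level in the order, set against B3LYP-D3(BJ)/def2-SVP, M06-2X/def2-TZVP//B3LYP-D3(BJ)/def2-SVP raises the barrier, counted from the minimum at the reactant end of the path, by 1.1 kcal/mol, both in electronic energy in the gas phase. For the remaining level, set against B3LYP-D3(BJ)/def2-SVP, ωB97M-V/def2-TZVP//B3LYP-D3(BJ)/def2-SVP moves the barrier, counted from the minimum at the reactant end of the path, by 0.4 kcal/mol, which counts as about the same, both in electronic energy in the gas phase.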